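I start with the drawing: `C1CO[B:7]([CH2:3][C:6]#[CH:1])O1.CC(C)(Cl)[CH:8]=[O:4]>>CC(C)(Cl)[C@@H:8]([CH:1]=[C:6]=[CH2:3])[O:4][B:7]1OCCO1`. B7 sits in a ring of five with two oxygens and two carbons. Its remaining bond goes to C3, a methylene group. C3 is joined to C6, and C6 shares the triple bond with C1, which carries the terminal hydrogen. On the other partner, C8 carries a hydrogen, O4, and a carbon that bears two methyl groups and a chlorine.

Now I read across the arrow. C1-C8 forms. B7-O4 forms. C3-B7 breaks. C6-C3 rises to a double bond, C1-C6 drops to a double bond, and O4-C8 drops to a single bond. The step drawn here, read from left to right, is a propargylboration of an aldehyde, in which the far end of the triple bond takes the carbonyl carbon over a ring of six.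

I have three questions. How high is the saddle point? How does that height move with the kind of energy, the level and the medium? Where does the step end?

I fix the convention before any number: what follows is electronic energy at ωB97M-V/def2-TZVP on geometries from B3LYP-D3(BJ)/def2-SVP in the gas phase, with each barrier counted from the separated molecules, wherever nothing else is named. The calculation finds a 9.0 kcal/mol barrier in electronic energy above the separated molecules at ωB97M-V/def2-TZVP//B3LYP-D3(BJ)/def2-SVP in the gas phase.

I take the kinds of energy in turn. Zero-point energy is the vibrational energy a molecule keeps even in its lowest vibrational state. With it included, I have a 10.3 kcal/mol barrier in electronic energy with zero-point energy above the separated molecules at ωB97M-V/def2-TZVP//B3LYP-D3(BJ)/def2-SVP in the gas phase. Enthalpy comes next, with a 9.1 kcal/mol barrier in enthalpy above the separated molecules at ωB97M-V/def2-TZVP//B3LYP-D3(BJ)/def2-SVP in the gas phase. Then I go to free energy and write down a 26.1 kcal/mol barrier in free energy (harmonic, 1 atm) above the separated molecules at ωB97M-V/def2-TZVP//B3LYP-D3(BJ)/def2-SVP in the gas phase. Treating the low modes after Grimme, I get a 25.7 kcal/mol barrier in free energy (low modes after Grimme, 1 atm) above the separated molecules at ωB97M-V/def2-TZVP//B3LYP-D3(BJ)/def2-SVP in the gas phase. I go back to the harmonic treatment and change the standard state, which gives a 24.2 kcal/mol barrier in free energy (harmonic, 1 M) above the separated molecules at ωB97M-V/def2-TZVP//B3LYP-D3(BJ)/def2-SVP in the gas phase. With the Grimme treatment and that standard state, I arrive at a 23.8 kcal/mol barrier in free energy (low modes after Grimme, 1 M) above the separated molecules at ωB97M-V/def2-TZVP//B3LYP-D3(BJ)/def2-SVP in the gas phase.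

Now I keep the geometries and change the method. In the calculation, one set of structures, the saddle point and the minima on both sides as optimised at B3LYP-D3(BJ)/def2-SVP, gives a barrier in electronic energy above the separated molecules in the gas phase of 3.5 kcal/mol at B3LYP-D3(BJ)/def2-SVP, 3.2 kcal/mol at B3LYP-D3(BJ)/6-31G(d), 6.9 kcal/mol at ωB97X-D/def2-SVP, 12.1 kcal/mol at ωB97X-D/def2-TZVP and 9.0 kcal/mol at ωB97M-V/def2-TZVP. I compare each one with the geometry's own level. Here, from B3LYP-D3(BJ)/def2-SVP to B3LYP-D3(BJ)/6-31G(d)//B3LYP-D3(BJ)/def2-SVP the barrier, counted from the separated molecules, moves by 0.3 kcal/mol: the two values count as about the same; both barriers are in electronic energy in the gas phase. Next, from B3LYP-D3(BJ)/def2-SVP to ωB97X-D/def2-SVP//B3LYP-D3(BJ)/def2-SVP the barrier, counted from the separated molecules, rises by 3.4 kcal/mol; both barriers are in electronic energy in the gas phase. Then, from B3LYP-D3(BJ)/def2-SVP to ωB97X-D/def2-TZVP//B3LYP-D3(BJ)/def2-SVP the barrier, counted from the separated molecules, rises by 8.6 kcal/mol; both barriers are in electronic energy in the gas phase.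

The medium is my final variable, and I go through four continuum settings. Here, the barrier, counted from the separated molecules, rises by 2.2 kcal/mol on the way from the gas phase into a conductor-like polarizable continuum model of toluene, at B3LYP-D3(BJ)/def2-SVP, in electronic energy. Next, the barrier, counted from the separated molecules, rises by 2.6 kcal/mol on the way from the gas phase into the SMD (solvation model based on density) continuum model of toluene, at B3LYP-D3(BJ)/def2-SVP, in electronic energy. Then, the barrier, counted from the separated molecules, rises by 3.9 kcal/mol on the way from the gas phase into a conductor-like polarizable continuum model of acetonitrile, at B3LYP-D3(BJ)/def2-SVP, in electronic energy. Finally, the barrier, counted from the separated molecules, rises by 4.4 kcal/mol on the way from the gas phase into the SMD (solvation model based on density) continuum model of acetonitrile, at B3LYP-D3(BJ)/def2-SVP, in electronic energy.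

That leaves the end of the step. The path shows a -34.2 kcal/mol reaction energy in electronic energy between the minima at the two ends of the path at B3LYP-D3(BJ)/def2-SVP in the gas phase. It also shows a -32.4 kcal/mol reaction energy in electronic energy between the minima at the two ends of the path at ωB97M-V/def2-TZVP//B3LYP-D3(BJ)/def2-SVP in the gas phase.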